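Look at the drawing first, before you think of any energy. The starting molecule, `COC(=O)O[C:3]1=[CH:9][C@@H:6](c2ccccc2)[S:7](=O)(=O)[CH2:2]1`, is a five-membered ring with a sulfur in it. S7 carries two oxygens and has two carbon neighbours: C2, a plain methylene, and C6, which bears a phenyl group and one hydrogen. C3 and C9 share the ring's double bond. C3 carries the methyl carbonate group through an oxygen, and C9 bears a hydrogen.

What has to happen? Two bonds break, C6-S7 and C2-S7, and sulfur dioxide leaves. C6-C9 rises to a double bond, C3-C2 rises to a double bond, and C9-C3 drops to a single bond. You end up with a diene and a free molecule of sulfur dioxide.

Where, then, is the fork? It lies at C6, and the same bonds change on both paths. What separates the paths is the name of the alkene that results. The Z-alkene path runs `COC(=O)O[C:3]1=[CH:9][C@@H:6](c2ccccc2)[S:7](=O)(=O)[CH2:2]1>>COC(=O)O[C:3](/[CH:9]=[CH:6]\c1ccccc1)=[CH2:2].O=[S:7]=O`. The E-alkene path runs `COC(=O)O[C:3]1=[CH:9][C@H:6](c2ccccc2)[S:7](=O)(=O)[CH2:2]1>>COC(=O)O[C:3](/[CH:9]=[CH:6]/c1ccccc1)=[CH2:2].O=[S:7]=O`. Compare the two reactants as drawn, and you see that they differ in the configuration at C6, but they are simply mirror images, and either enantiomer can take either path.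

What should the phenyl group do on its way out of the ring? The forecaster reasoned that the two ends of the forming diene would turn as sulfur dioxide departs. It reasoned that the phenyl on C6 would have to swing either outward or inward. Outward rotation was expected to lead to the E-alkene at no extra cost. Inward rotation was expected to lead to the Z-alkene and would press the phenyl against C3; the forecaster mistakenly thought that it would also press the phenyl against the hydrogen on C9, which in the Z-alkene lies trans to the phenyl. The forecaster thought that the styryl conjugation would also be weaker in the Z geometry. The forecaster expected that the E-alkene path would have the lower barrier, and it guessed a size for the gap between the two.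

Now to the barriers. Unless something else is named, an energy here is an electronic energy at ωB97M-V/def2-TZVP on geometries from B3LYP-D3(BJ)/def2-SVP in the gas phase, and a barrier is counted from the reactant at its lowest located minimum. The blind forecast that the E-alkene path would have the lower barrier holds: the barrier in electronic energy above the reactant at its lowest located minimum at ωB97M-V/def2-TZVP//B3LYP-D3(BJ)/def2-SVP in the gas phase on the E-alkene path, 29.2 kcal/mol, is lower than that on the Z-alkene path, 34.0 kcal/mol. As for the size of the gap, the blind forecast of 4.0 kcal/mol for the gap by which the E-alkene path would lie below the other, both barriers taken in electronic energy above the reactant at its lowest located minimum at ωB97M-V/def2-TZVP//B3LYP-D3(BJ)/def2-SVP in the gas phase, came out 0.8 kcal/mol too small, which counts as a hit.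

Where does that leave the two paths? The E-alkene path is favoured over the Z-alkene path, of the paths computed. The barrier in electronic energy above the reactant at its lowest located minimum at ωB97M-V/def2-TZVP//B3LYP-D3(BJ)/def2-SVP in the gas phase of the Z-alkene path lies 4.8 kcal/mol above that of the E-alkene path.

And what about the separated products? The reaction energy in electronic energy between the separate, relaxed molecules of the two sides at ωB97M-V/def2-TZVP//B3LYP-D3(BJ)/def2-SVP in the gas phase on the E-alkene path, 14.0 kcal/mol, is lower than that on the Z-alkene path, 16.8 kcal/mol.

Now step inside the two transition states. The bond orders are of Wiberg's kind, in the IAO basis and the charges are IAO charges, at B3LYP-D3(BJ)/def2-SVP. The transition state is central in both paths. How far have the two breaking bonds come? The mean share of their change in bond order that the two breaking bonds have made at the Z-alkene transition state, 58%, is larger than that at the E-alkene transition state, 52%. Do they keep pace with each other? You can read that from a synchronicity of 0.83 at the Z-alkene transition state, beside a synchronicity of 0.78 at the E-alkene transition state. Which of the two has moved on the E-alkene side? At the E-alkene transition state, C6-S7 is further along than C2-S7.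

Turn next to the charges. The two paths are about the same in the charge on C6 and the charge on C2, all at the transition state. On the departing sulfur, the charge on S7 at the Z-alkene transition state, 1.48 e, is more negative than that at the E-alkene transition state, 1.51 e.

Finally, look at the barriers at the level of the geometries: the barrier in electronic energy above the reactant at its lowest located minimum at B3LYP-D3(BJ)/def2-SVP in the gas phase on the Z-alkene path, 18.8 kcal/mol, is higher than that on the E-alkene path, 15.5 kcal/mol.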